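On seeing the structures, the forecaster asked which end of each molecule should meet which. The step as drawn runs `COC(=O)[N-:5][N+:3](C)=[CH2:4].c1csc([C:6]#[CH:7])c1>>COC(=O)[N:5]1[N:3](C)[CH2:4][CH:7]=[C:6]1c1cccs1`.

As drawn, from left to right, this step is a 1,3-dipolar cycloaddition of an azomethine imine to an alkyne.

Partner A is `[CH2:4]=[N+:3](C)[N-:5]C(=O)OC`, which bears N3, C4 and N5, and partner B is `[CH:7]#[C:6]c1cccs1`, which bears C6 and C7. The two new bonds are C4-C7 and N5-C6. The product holds a five-membered ring. N5 carries the ester group and the formal negative charge, and N3 carries a methyl group and the formal positive charge. C4 is a methylene end, C6 bears the thiophene ring and C7 bears a hydrogen.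

Which new bond should be the shorter at the transition state? The forecaster reasoned that C4 would be the electrophilic end of partner A. It reasoned that the thiophene ring would stabilize developing charge at C6, and that this would leave C7 as the carbon to be attacked first. The forecaster concluded that C4-C7 should run clearly ahead of N5-C6. It also mistakenly expected nitrogen-carbon bonds to form at greater distances than carbon-carbon bonds at comparable progress, when in fact they tend to form at shorter ones.

How high should the barrier be? The forecaster reasoned that an alkyne would be a less reactive partner than an activated alkene. It reasoned that the ester group on N5 would stabilize partner A and raise the barrier.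

Where should the transition state lie along the path? The forecaster expected a central transition state, because charge transfer would be moderate.

How long are the forming bonds at the transition state? The optimised structure has a C4-C7 distance of 2.17 Å at the transition state. The forecast of 2.18 Å for C4-C7 came out 0.01 Å too long, which counts as a hit.

The nitrogen end comes next, with an N5-C6 distance of 2.57 Å. The forecast of 2.50 Å for N5-C6 came out 0.07 Å too short, which counts as a hit. The finished ring has a C4-C7 distance of 1.51 Å at the product end of the path and an N5-C6 distance of 1.43 Å.

How far have the bonds come at that point? The bond orders are of Wiberg's kind, in the IAO basis and the charges are IAO charges, at B3LYP-D3(BJ)/def2-SVP. The forming bonds carry a C4-C7 bond order of 0.34 at the transition state and an N5-C6 bond order of 0.14. The bonds already present stand at a C4-N3 bond order of 1.41 and a C7-C6 bond order of 2.48. C4-C7 stands at 33% of its change in bond order, and N5-C6 stands at 14% of its change in bond order. The two forming bonds have made 23% of their change in bond order on average. The blind forecast that the transition state would be central does not hold: this is an early transition state.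

How do the frontier orbitals of the two partners line up? Partner A has the HOMO of partner A at -6.0 eV at B3LYP-D3(BJ)/def2-SVP and the LUMO of partner A at -1.6 eV at B3LYP-D3(BJ)/def2-SVP. Partner B has the HOMO of partner B at -6.3 eV at B3LYP-D3(BJ)/def2-SVP and the LUMO of partner B at -1.3 eV at B3LYP-D3(BJ)/def2-SVP. Across the pair, the gap from the HOMO of partner A to the LUMO of partner B at B3LYP-D3(BJ)/def2-SVP, 4.8 eV, and the gap from the HOMO of partner B to the LUMO of partner A at B3LYP-D3(BJ)/def2-SVP, 4.7 eV, are about the same.

What does it cost to bring the partners into shape? Energies enter from here on, and here the level is M06-2X/def2-TZVP//B3LYP-D3(BJ)/def2-SVP in the gas phase, energies are told in electronic energy and a barrier is measured from the separated molecules, save where something else is named. Partner A takes 7.9 kcal/mol of electronic energy to distort partner A into its transition-state shape at B3LYP-D3(BJ)/def2-SVP in the gas phase. Partner B takes 6.8 kcal/mol of electronic energy to distort partner B into its transition-state shape at B3LYP-D3(BJ)/def2-SVP in the gas phase. Against these costs stands an electronic interaction energy of -15.0 kcal/mol between the two distorted partners at the transition state at B3LYP-D3(BJ)/def2-SVP in the gas phase.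

What separates the two ends of the step? The calculation has a -60.6 kcal/mol reaction energy at M06-2X/def2-TZVP//B3LYP-D3(BJ)/def2-SVP in the gas phase, in electronic energy, between the separate, relaxed molecules of the two sides.

That leaves the height of the climb. Level after level on the same structures (the saddle point and the minima on both sides, from B3LYP-D3(BJ)/def2-SVP), the barrier in electronic energy above the separated molecules in the gas phase reads 5.4 kcal/mol at M06-2X/6-311+G(d,p), 6.2 kcal/mol at ωB97X-D/6-311+G(d,p) and 7.7 kcal/mol at M06-2X/def2-TZVP. The blind forecast of 18.0 kcal/mol for the barrier in electronic energy above the separated molecules at M06-2X/def2-TZVP//B3LYP-D3(BJ)/def2-SVP in the gas phase came out 10.3 kcal/mol too high.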